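`C=CC[N+:9](=[CH2:8])[O-:7].Br[C:3]#[CH:4]>>C=CC[N:9]1[CH2:8][CH:4]=[C:3](Br)[O:7]1`

`C=CC[N+:9](=[CH2:8])[O-:7].C[C:3]#[CH:4]>>C=CC[N:9]1[CH2:8][CH:4]=[C:3](C)[O:7]1`

Taken from left to right as drawn, each of the two reactions is a 1,3-dipolar cycloaddition of a nitrone to an alkyne.

Both reactions share one nitrone on the left-hand side, with C8 doubly bonded to the positively charged N9 and O7 as the negatively charged oxygen on that nitrogen. Its partner in each is a terminal alkyne, with C3 triply bonded to C4 and a hydrogen on C4. The right-hand side of each holds one molecule with a five-membered ring of N9, C8, C4, C3 and O7. The new bonds are C8-C4 and O7-C3. C8-N9 drops to a single bond, C4-C3 drops to a double bond, and the formal charges on N9 and O7 are gone. The one group changed is the substituent on C3: a bromine atom in the bromo member, a methyl group in the methyl member. On each side that group stands directly on C3, an atom whose bonds change: on the left-hand side an alkyne carbon, on the right-hand side a ring carbon bonded to O7.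

The reaction energies compared are electronic ones, from the single level B3LYP-D3(BJ)/def2-SVP; the same structures, those optimised in the gas phase, are used in both media; lower means further towards the negative; at 1.0 kcal/mol or less apart, two reaction energies are too close to call; a reaction energy is, for both members, the difference between the separate, relaxed molecules of the two sides, left-hand side subtracted from right-hand side.

The reaction energies in the gas phase are -54.8 kcal/mol (the bromo member) and -51.6 kcal/mol (the methyl member): the bromo member is lower in reaction energy by 3.2 kcal/mol.

Taken in a conductor-like polarizable continuum model of acetonitrile, the reaction energy is -50.0 kcal/mol in the bromo member's case and -46.1 kcal/mol in the methyl member's; the difference comes to 3.9 kcal/mol, and the lower value belongs to the bromo member.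

The difference, the methyl member's reaction energy less the bromo member's, is itself a reaction energy: that of a formal exchange, the methyl member's reaction run forwards and the bromo member's run backwards.

The bromo member's reaction energy shifts by +4.8 kcal/mol between the gas phase and the conductor-like model of acetonitrile; the methyl member's shifts by +5.5 kcal/mol; that takes the difference from +3.2 kcal/mol to +3.9 kcal/mol: a change of 0.7 kcal/mol.

Within the class (482 counted pairs from 461 reactions), the median sizes are 5.3 kcal/mol for the shift of a reaction energy and 0.4 kcal/mol for the change of a difference; in eight pairs out of ten the change stays at 0.9 kcal/mol or less; a lower member is named in the gas phase in 315 pairs; in the conductor-like model of acetonitrile that member stays lower in 285, gives way in none, and the call is too close in 30; the pairs counted for the class include this pair.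

On a further pair from this class, the difference in the gas phase serves as the estimate in the conductor-like model of acetonitrile, to within 0.9 kcal/mol eight times out of ten; of the 315 ranked pairs the ranking survives in 285; single reaction energies are shifted at least twice as much, 5.3 kcal/mol against 0.4 kcal/mol in the median; the accuracy of the continuum model is not what these counts test.

For this pair the rule is off by 0.7 kcal/mol, a miss within the 0.9 kcal/mol that covers eight pairs in ten; in the gas phase as in the conductor-like model of acetonitrile, the lower reaction energy belongs to the bromo member.

How often such an estimate holds was counted on some computed cases of the class; for further cases it may hold less often.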